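What does a change of calculation do to the barrier of this step, and what do I allow for on a next step of its kind? Start from the reaction as drawn: `C[C@H:6](/[C:2](N)=[NH+:4]\[CH2-:5])[CH2:7]O>>C/[CH:6]=[C:2](\N)[NH:4][CH2:5][CH2:7]O`. The class of this step gathers steps that start from one molecule, drawn from a public data set and recomputed alike, in each of which, as here, a carbon-carbon bond forms, a carbon-carbon bond breaks, a carbon-carbon single bond becomes a double bond and a carbon-nitrogen double bond becomes a single bond. The sorting looks at the changing bonds and at which of them share an atom, at nothing beyond in the molecule; the members hold up to 9 non-hydrogen atoms.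

Now look at the groups around the reacting atoms. C6 is a stereocentre carrying a hydrogen, a methyl group, C2 and C7. C7 is a methylene bearing a hydroxyl group, and the two make up a hydroxymethyl group on C6. C2 bears an amino group and is double-bonded to N4. N4 carries one hydrogen and the positive charge, and its other neighbour, C5, is a methylene end with the negative charge on it. The reactant is one neutral molecule with two opposite formal charges on adjacent atoms.

The step takes the hydroxymethyl group from C6 to C5: the C7-C6 bond breaks, the C7-C5 bond forms, and C2-C6 rises to a double bond. The product is an uncharged alkene. Its new double bond has the amino group and N4 at C2, and the methyl group and one hydrogen at C6. N4 is now a neutral nitrogen, singly bound to C2 and to C5, and the new C7-C5 bond gives a two-carbon chain from N4 to the hydroxyl group.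

On geometries from B3LYP-D3(BJ)/def2-SVP throughout: electronic energies in the gas phase, with barriers from the minimum at the reactant end of the path. The barrier of this step: 46.3 kcal/mol at B3LYP/def2-SVP; 44.8 kcal/mol at B3LYP-D3(BJ)/def2-SVP; the move, -1.5 kcal/mol. Of its class 38 steps are computed alike: for them that move has a median of -1.3 kcal/mol, and eight of ten lie between -2.1 kcal/mol and -0.4 kcal/mol: this step lies inside that span. For a next step of this class computed alike, add the class's median to its barrier at B3LYP/def2-SVP and allow 0.9 kcal/mol either way for the barrier at B3LYP-D3(BJ)/def2-SVP: it held in eight of ten or more of these steps. Left as it stands, this step's 46.3 kcal/mol at B3LYP/def2-SVP lies 1.5 kcal/mol from its barrier at B3LYP-D3(BJ)/def2-SVP; once the median is added the distance is 0.2 kcal/mol (the sum: 45.0 kcal/mol): within the allowance. This step is itself among the 38 steps counted.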